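Look at what sits on the reacting atoms of this step: `CC(=O)[N-:2]/[N+:7](C)=[N:8]/C(F)F.N#CC[C:6]#[CH:9]>>CC(=O)[N:2]1[N:7](C)[N:8](C(F)F)[CH:9]=[C:6]1CC#N`. The step drawn here, read from left to right, is a 1,3-dipolar cycloaddition of an azimine to an alkyne.

Take the azimine, a chain of three nitrogens: N2, N7 and N8. What does each one carry? N2 bears an acetyl group and the formal negative charge. N7, in the middle of the chain, bears a methyl group and the formal positive charge, and a double bond joins it to N8. N8, at the other end, bears a difluoromethyl group.

Now the alkyne. Its triple bond, C6-C9, stands at the end of the molecule. C9 bears one hydrogen, and C6 bears a methylene group that in turn carries a cyano group.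

Which atoms become bonded? The new bond N8-C9 joins the nitrogen with the difluoromethyl group to the carbon with the hydrogen. The new bond N2-C6 joins the nitrogen with the acetyl group to the carbon with the methylene group. The product is a ring of five atoms: N2, N7, N8, C9 and C6.

What becomes of the multiple bonds you started with? N8-N7 drops to a single bond, and C9-C6 drops to a double bond, the one double bond of the ring. And the formal charges? The product as drawn has none.

The zero of every barrier is the separated molecules; nothing was optimised in a solvent model: the gas-phase geometries are kept, and the energy in such a model is computed on them as they are; the level is B3LYP-D3(BJ)/def2-SVP throughout, and the kind of energy is electronic. For this step the calculation gives a barrier of 4.0 kcal/mol in the gas phase and of 6.1 kcal/mol in a conductor-like polarizable continuum model of toluene: the change of medium shifts the barrier by +2.1 kcal/mol. Looking at all 406 counted steps of this class, the same change of medium shifts the barrier by +2.0 kcal/mol in the median, and by +0.8 kcal/mol to +3.3 kcal/mol in eight of ten; this step is one of the counted; it lies within that span. With a further step of the class in view, add 2.0 kcal/mol to its barrier in the gas phase to estimate the one in the conductor-like model of toluene, in most cases within 1.3 kcal/mol, the span's greatest distance from the median; no error of a continuum model is in that margin, only the spread of the shift; with 1.3 kcal/mol of margin on 2.0 kcal/mol, eight cases of ten share the sign of the shift, while its size runs from +0.8 kcal/mol to +3.3 kcal/mol. For the step at hand, 4.0 kcal/mol plus 2.0 kcal/mol gives 6.0 kcal/mol; the calculation in the conductor-like model of toluene gives 6.1 kcal/mol, a distance of 0.1 kcal/mol, inside the margin; with nothing added the gap would be 2.1 kcal/mol.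

How often such an estimate holds was counted on some computed cases of the class; for further cases it may hold less often.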